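`C[N:2]1[C:9](=[O:3])[C:8](=O)[C:7](Cl)=[C:6]1c1ccncc1`

A methyl group sits on N2, a pyridine ring bonded through the carbon para to its nitrogen sits on C6, a chlorine sits on C7, and C9 and C8 each carry a carbonyl oxygen, with O3 on C9: `C[N:2]1[C:9](=[O:3])[C:8](=O)[C:7](Cl)=[C:6]1c1ccncc1>>C/[N:2]=[C:6](\c1ccncc1)[C:7](Cl)=[C:8]=O.[C-:9]#[O+:3]`.

The step drawn here, read from left to right, is a loss of carbon monoxide from a pyrrole-2,3-dione to an imidoylketene.

The ring of the starting dione has five atoms: N2, C9, C8, C7 and C6. N2 is an amide nitrogen, bonded to C9, to C6 and to its methyl group. C9 is the amide carbonyl carbon, and its neighbour C8 is a ketone carbon. C7 and C6 share the one carbon-carbon double bond of the ring, with the chlorine on one end and the pyridine ring on the other.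

Two bonds break: N2-C9 and C9-C8. These two cuts take C9 and O3 out of the ring as carbon monoxide, `[C-:9]#[O+:3]`, drawn with a triple bond between C9 and O3, a negative formal charge on C9 and a positive one on O3. The other product, `C/[N:2]=[C:6](/[C:7](Cl)=[C:8]=O)c1ccncc1`, is an open chain that runs from N2 through C6 and C7 to C8. In this chain, N2-C6 rises to a double bond, and N2 is now an imine nitrogen. C7-C6 drops to a single bond. C8-C7 rises to a double bond, and C8 is now the central carbon of the ketene, with double bonds to C7 and to its oxygen.

The zero of every barrier is the reactant at its lowest located minimum; nothing was optimised in a solvent model: the gas-phase geometries are kept, and the energy in such a model is computed on them as they are; the level is B3LYP-D3(BJ)/def2-SVP throughout, and the kind of energy is electronic.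

This step's barrier stands at 49.9 kcal/mol in the gas phase and at 52.6 kcal/mol in a conductor-like polarizable continuum model of toluene; the shift with the change of medium is +2.7 kcal/mol.

In the class as counted, 245 steps, a median shift of +2.8 kcal/mol is found, and a span of +2.1 kcal/mol to +3.2 kcal/mol for eight of ten; this step, itself counted, lies within that span.

As for a further step of this class, the barrier in the gas phase plus 2.8 kcal/mol serves as the estimate of the one in the conductor-like model of toluene; the margin that goes with the estimate is 0.7 kcal/mol (so far does the span reach from its median); the margin is as wide as the shift scatters in the class and says nothing of a model's accuracy.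

With this step's own numbers the rule reads 49.9 kcal/mol plus 2.8 kcal/mol, or 52.7 kcal/mol; the calculation in the conductor-like model of toluene gives 52.6 kcal/mol; the gap, 0.1 kcal/mol, lies inside the margin; without the 2.8 kcal/mol of the rule the gap is 2.7 kcal/mol.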